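The bonds to be made and broken are read off the labels of the reaction as drawn: `CC(C)C/[C:9]([CH-:6][N+:7]#[C:8]C)=[N:3]\C>>CC(C)C[c:9]1[cH:6][n:7][c:8](C)[n:3]1C`. As drawn, from left to right, this step is a ring closure of a C-imidoyl nitrile ylide to an imidazole. One bond forms, C8-N3, and no bond breaks outright. The reactant is an open chain with five atoms in sequence, N3, C9, C6, N7 and C8, and the two ends of that sequence are the atoms that become bonded. N3 is an imine nitrogen: it carries a methyl group and stands in a double bond to C9. C9 bears the isobutyl group and is joined by a single bond to C6. C6 carries one hydrogen and the formal negative charge. N7 carries the formal positive charge, has no substituent beyond C6 and C8, and is joined to C8 by a triple bond. C8 bears a methyl group. As drawn, the methyl group on N3 lies on the side of the C9-N3 double bond opposite to C6.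

Three further bonds between these atoms change. C9-N3 drops to a single bond. C6-C9, single as drawn in the reactant, gains double-bond character. C8-N7, a triple bond in the reactant, is a double bond in the product when its ring is drawn with alternating bonds. The product is a neutral imidazole: the new C8-N3 bond closes a five-membered ring, in which N3 and C8 each bear a methyl group, C9 the isobutyl group and C6 its hydrogen, while N7 bears no substituent.

The geometries come from B3LYP-D3(BJ)/def2-SVP; the barriers, electronic energies in the gas phase, count from the reactant at its lowest located minimum. The barrier of this step: 2.6 kcal/mol at B3LYP-D3(BJ)/def2-SVP; 3.2 kcal/mol at B3LYP-D3(BJ)/def2-TZVP; the move, +0.6 kcal/mol. Eight of ten of the 40 steps of its class computed alike show a move between -0.1 kcal/mol and +0.7 kcal/mol, with a median of +0.4 kcal/mol: this step lies inside that span. The class's median move, +0.4 kcal/mol, is small: what counts on a next step of this class computed alike is the allowance: the barrier at B3LYP-D3(BJ)/def2-SVP with the median added came within 0.5 kcal/mol of the barrier at B3LYP-D3(BJ)/def2-TZVP in eight of ten or more of these steps. For this step too the sum came within the allowance: 3.0 kcal/mol, 0.2 kcal/mol from its barrier at B3LYP-D3(BJ)/def2-TZVP; with nothing added the two barriers lie 0.6 kcal/mol apart; this step is one of the 40 steps counted.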